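The question: trace the reaction `Cl[C:4]#[N+:6][N-:7]c1ccccc1.OC[C:5]#[CH:8]>>OC[c:5]1[n:7](-c2ccccc2)[n:6][c:4](Cl)[cH:8]1` along its path, bond by bond.

Two bonds form, C4-C8 and N7-C5, and the drawing marks no bond that breaks. In the left-hand reactant, C4 carries the chlorine and is triply bonded to N6; N6 bears the positive charge and is joined to N7, which bears the negative charge and the phenyl group. In the other reactant, C5 and C8 are joined by a triple bond; C5 carries the hydroxymethyl group and C8 its hydrogen. C4 and N7 are the two ends of the chain C4, N6, N7, and C5 and C8 are the two ends of the triple bond; each end of the one is joined to an end of the other in the product.

The product holds a five-membered ring. In that ring, N7 is bonded to C5 and N6, N6 to C4, C4 to C8, and C8 to C5. The chlorine stays on C4, the phenyl group on N7 and the hydroxymethyl group on C5.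

The step drawn here, read from left to right, is a 1,3-dipolar cycloaddition of a nitrile imine to an alkyne.

Three matters stay open: where the transition state lies, how high it stands, and whether the new bonds change together or one after the other.

The setting, unless another is named: electronic energy, B3LYP-D3(BJ)/def2-SVP, the gas phase, with a barrier measured from the complex of the two partners. The bond orders are of Wiberg's kind, in the IAO basis and the charges are IAO charges.

Where on the path does the transition state lie? 14% of the stretch of the path in which the bonds change lies before the transition state. The atoms to look at are C4 with C8 and N7 with C5: the point at 14% of the stretch of the path in which the bonds change has an electronic energy at B3LYP-D3(BJ)/def2-SVP in the gas phase of 5.3 kcal/mol above the complex of the two partners, with 2.28 Å for C4-C8 (bond order 0.22), 2.73 Å for N7-C5 (0.11).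

How high is the climb to the transition state? The calculation gives a barrier of 5.3 kcal/mol above the complex of the two partners, in electronic energy at B3LYP-D3(BJ)/def2-SVP in the gas phase. Beside it stands a barrier of 8.4 kcal/mol above the complex of the two partners, in electronic energy at ωB97M-V/def2-TZVP//B3LYP-D3(BJ)/def2-SVP in the gas phase.

How far has the making of the new bonds come at the transition state? The two forming bonds have made 13% of their change in bond order at the transition state, on average: by that measure (under 40% early, over 60% late) it is early; where it lies on the way, in per cent of the stretch, is another measure.

Do C4-C8 and N7-C5 change together or one after the other? Along the path C4-C8 changes before N7-C5. In figures, C4-C8 is half changed at 34% of the stretch of the path in which the bonds change, and N7-C5 is half changed at 61% of that stretch. Along the path the bonds change in one stage.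

The atoms to look at again are C4 with C8 and N7 with C5: the point at 75% of the stretch of the path in which the bonds change has an electronic energy at B3LYP-D3(BJ)/def2-SVP in the gas phase of 52.4 kcal/mol below the complex of the two partners, with 1.47 Å for C4-C8 (bond order 1.11), 1.85 Å for N7-C5 (0.82). At 75% of that stretch the path is not yet at its end: the energy there lies 52.0 kcal/mol above the minimum at the product end of the path. The step has a -104.4 kcal/mol reaction energy between the minima at the two ends of the path, in electronic energy at B3LYP-D3(BJ)/def2-SVP in the gas phase.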